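In `N#C[C@H:7]1[CH2:2][C:4](C(F)(F)F)=[N:3]1>>N#C/[CH:7]=[N:3]\[C:4](C(F)(F)F)=[CH2:2]` the bond to be broken is C2-C7, and the bonds to be remade with a new order are C2-C4, N3-C7 and C4-N3. As drawn, from left to right, this step is a four-electron ring opening of a 1-azetine. The reactant `N#C[C@H:7]1[CH2:2][C:4](C(F)(F)F)=[N:3]1` is a neutral four-membered ring of C2, C4, N3 and C7, with one double bond in the ring, the one between C4 and N3. C2 is a methylene carbon: it bears two hydrogens and is joined to C4 and C7 by single bonds. C4 bears the trifluoromethyl group. N3 carries no hydrogen and no substituent, and its two neighbours are the ring atoms C4 and C7. C7 bears the cyano group and one hydrogen, is joined to C2 and N3 by single bonds, and is a stereocentre with a defined configuration as drawn. The two substituted carbons, C4 and C7, both flank N3, and C2 links them on the other side of the ring. C2-C7 is the ring bond that shares no atom with the double bond between C4 and N3, and it joins the methylene carbon to the carbon with the cyano group. C2-C7 breaks, and the ring is lost. C2-C4 rises to a double bond, N3-C7 rises to a double bond, and C4-N3 drops to a single bond. The product `[CH2:2]=[C:4](/[N:3]=[CH:7]\C#N)C(F)(F)F` is an open chain and an isomer of the reactant. What is new in it are a carbon-carbon double bond, which ends in the methylene group C2, and a carbon-nitrogen double bond between N3 and C7. As drawn, the cyano group and C4 stand on the same side of that second double bond. C7 now bears three neighbours, the cyano group, one hydrogen and N3, and its stereocentre is gone.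
In this class one molecule passes through the saddle point; level, geometries and harmonic frequencies: B3LYP-D3(BJ)/def2-SVP; an ideal gas, 298.15 K, 1 atm; barriers count from the reactant at its lowest located minimum. A Gibbs free energy of activation adds to the electronic barrier the changes in zero-point energy, thermal enthalpy and, times minus the temperature, entropy. A correction of -2.3 kcal/mol leads from 35.6 kcal/mol in electronic energy to 33.3 kcal/mol in free energy. By itself the entropy term is -0.5 kcal/mol: on one molecule's way to the saddle point, translation and nearly all rotation stay as they were. 329 reactions of the class are counted: their median correction is -1.6 kcal/mol, and four of five run from -2.4 kcal/mol to -1.1 kcal/mol; here it lies inside that range. Taking 1.6 kcal/mol off the electronic barrier of each of these reactions gave the one in free energy to within 0.8 kcal/mol in at least four cases in five: the margin to keep. Here: 35.6 kcal/mol less 1.6 kcal/mol leaves 34.0 kcal/mol, against 33.3 kcal/mol computed: 0.7 kcal/mol apart, inside the margin.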